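What can be read off first is where the groups sit in `Br/[CH:4]=[CH:5]/[CH:3]=[CH2:2].O=C[C:1](F)=[CH2:7]>>O=C[C@@:1]1(F)[CH2:2][CH:3]=[CH:5][C@@H:4](Br)[CH2:7]1`. Bromine sits on C4, one terminus of the four-carbon chain, and the other terminus, C2, is a methylene end. In the partner, C1 carries both a fluorine and a formyl group, while C7 is a methylene end. Two bonds form, C2-C1 and C4-C7. C3-C5 rises to a double bond, and C2-C3, C5-C4 and C1-C7 each drop to a single bond. The product holds a six-membered ring.

The step drawn here, read from left to right, is a Diels-Alder reaction.

The saddle point discussed here is endo, with the formyl group s-cis to the C1-C7 double bond, and its reacting atoms form a ring of six.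

The forecaster reasoned that the formyl group and the fluorine should make the dienophile electron-poor. The forecaster thought that bromine on C4 would leave the diene only moderately nucleophilic. The forecaster judged that the new fully substituted carbon at C1 and the bromine at C4 would add to the cost of the climb. The forecaster expected the barrier to sit somewhat above that of the simplest such pairing. The forecaster also expected a strongly negative reaction energy, since two carbon-carbon single bonds replace two pi bonds. It thought that the bromide and the fluorinated ring carbon should temper this slightly.

A barrier needs a convention before it means anything. The setting, unless another is named: electronic energy, ωB97M-V/def2-TZVP//B3LYP-D3(BJ)/def2-SVP, the gas phase, with a barrier measured from the separated molecules. The climb to the saddle point comes out as a 17.9 kcal/mol barrier in electronic energy above the separated molecules at ωB97M-V/def2-TZVP//B3LYP-D3(BJ)/def2-SVP in the gas phase. The blind forecast of 19.0 kcal/mol for the barrier in electronic energy above the separated molecules at ωB97M-V/def2-TZVP//B3LYP-D3(BJ)/def2-SVP in the gas phase proved 1.1 kcal/mol too high, which counts as a hit.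

The same saddle point can also be put to other levels. Keeping the structures of the saddle point and of the minima on both sides as B3LYP-D3(BJ)/def2-SVP gave them, the barrier in electronic energy above the separated molecules in the gas phase is 10.8 kcal/mol at B3LYP-D3(BJ)/def2-SVP, 13.7 kcal/mol at M06-2X/6-31G(d), 9.2 kcal/mol at PBE0-D3(BJ)/def2-SVP, 11.8 kcal/mol at PBE0-D3(BJ)/def2-TZVP and 17.9 kcal/mol at ωB97M-V/def2-TZVP. Two shifts against the level that supplied the structures can be stated on their own. In electronic energy in the gas phase, the change from B3LYP-D3(BJ)/def2-SVP to M06-2X/6-31G(d)//B3LYP-D3(BJ)/def2-SVP raises the barrier, counted from the separated molecules, by 2.9 kcal/mol. In electronic energy in the gas phase, the change from B3LYP-D3(BJ)/def2-SVP to PBE0-D3(BJ)/def2-SVP//B3LYP-D3(BJ)/def2-SVP lowers the barrier, counted from the separated molecules, by 1.6 kcal/mol.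

That leaves the end of the path. The step has a -48.0 kcal/mol reaction energy in electronic energy between the minima at the two ends of the path at ωB97M-V/def2-TZVP//B3LYP-D3(BJ)/def2-SVP in the gas phase. The calculation also holds a -43.9 kcal/mol reaction energy in electronic energy between the minima at the two ends of the path at B3LYP-D3(BJ)/def2-SVP in the gas phase. The step shows a -50.2 kcal/mol reaction energy in electronic energy between the separate, relaxed molecules of the two sides at ωB97M-V/def2-TZVP//B3LYP-D3(BJ)/def2-SVP in the gas phase. The blind forecast of -32.0 kcal/mol for the reaction energy in electronic energy between the separate, relaxed molecules of the two sides at ωB97M-V/def2-TZVP//B3LYP-D3(BJ)/def2-SVP in the gas phase proved 18.2 kcal/mol too high.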